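Bonds to make and break, by label, start from the drawn step: `FC(F)C[C@:2]1([Cl:5])[N:7]=[N:1]1>>FC(F)C[C:2][Cl:5].[N:7]#[N:1]`. The step drawn here, read from left to right, is a loss of dinitrogen from a diazirine to a carbene.

Going through them for later me: C2-N7 breaks, and C2-N1 breaks. Those are the two links between the carbon and the nitrogen pair. As drawn, no bond forms between atoms that start out apart. N7-N1 is drawn as a double bond in the reactant. C2-Cl5 is drawn as a single bond on both sides.

The reactant is one neutral molecule with a three-membered ring made of C2, N7 and N1. The two nitrogens carry nothing beyond the ring: each is bonded to C2 and to the other nitrogen, with no hydrogen and no formal charge. C2 has four neighbours: N7, N1, Cl5 and the methylene carbon of the side chain. It has no hydrogen. The side chain is two carbons long. Its methylene end is attached to C2, and the next carbon along holds two fluorines and one hydrogen. The drawing shows none of the side-chain bonds changing, and both fluorines stay on their carbon.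

One molecule becomes two, and every atom of the reactant ends up in one of them. What is new: the ring is gone, N7-N1 is a triple bond in free dinitrogen, and C2 has two neighbours, Cl5 and the methylene carbon of the difluoroethyl chain, as the carbene centre.

The geometries come from B3LYP-D3(BJ)/def2-SVP; the barriers, electronic energies in the gas phase, count from the reactant at its lowest located minimum. From M06-2X/def2-TZVP to ωB97M-V/def2-TZVP this step's barrier goes from 37.9 kcal/mol to 35.6 kcal/mol: by -2.3 kcal/mol. Of its class 53 steps are computed alike: for them that move has a median of -2.1 kcal/mol, and eight of ten lie between -2.4 kcal/mol and -1.8 kcal/mol: this step lies inside that span. Add the class's median to a barrier at M06-2X/def2-TZVP: in eight of ten or more of these steps the sum lay within 0.3 kcal/mol of the barrier at ωB97M-V/def2-TZVP; on a next step of the class allow for as much. For this step the sum is 35.8 kcal/mol and the barrier at ωB97M-V/def2-TZVP 35.6 kcal/mol: 0.2 kcal/mol apart, within the allowance; without the median added the miss is 2.3 kcal/mol; this step is one of the 53 steps counted.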